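`C[C:5]1=[C:9](c2ccccc2F)[CH2:8][O:4][S@:6](=O)[CH2:2]1`

The bonds to break are C2-S6 and C8-O4, in `C[C:5]1=[C:9](c2ccccc2F)[CH2:8][O:4][S@:6](=O)[CH2:2]1>>C[C:5]([C:9](c1ccccc1F)=[CH2:8])=[CH2:2].O=[S:6]=[O:4]`. Nothing has to be made between atoms that start apart. As drawn, from left to right, this step is a retro-hetero-Diels-Alder loss of sulfur dioxide from a sultine to a diene.

The starting material is the sultine `C[C:5]1=[C:9](c2ccccc2F)[CH2:8][O:4][S@:6](=O)[CH2:2]1`. Its ring has six atoms as drawn, running C2, C5, C9, C8, O4, S6 and back to C2. S6 is bonded to C2 and O4 inside the ring and carries a doubly bound oxygen outside it, and it is drawn with a defined configuration. That outer oxygen has no label, and it stays on S6 in the product.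

Now the groups at the reacting atoms. C2 and C8 are both methylene carbons, with two hydrogens each and no other group. C2 stands between S6 and C5, and C8 stands between O4 and C9. C5 and C9 are the two carbons of the ring double bond, and each carries a group: a methyl group on C5 and an ortho-fluorophenyl group on C9. The fluorine stands on the aromatic ring, on the carbon next to the one bonded to C9, so it is not on a reacting atom. O4 carries nothing beyond its two ring bonds.

The two breaking bonds lie on either side of the sulfur-oxygen unit: C2-S6 at the sulfur end and C8-O4 at the oxygen end. Cutting both opens the ring in two places, and one molecule becomes two.

The carbon skeleton then has to be rewritten. C2-C5 rises to a double bond. C9-C8 rises to a double bond. C5-C9 drops to a single bond. On the sulfur side, O4-S6 rises to a double bond.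

What comes out is the diene `[CH2:2]=[C:5](C)[C:9](=[CH2:8])c1ccccc1F` and sulfur dioxide `O=[S:6]=[O:4]`. The diene runs C2, C5, C9, C8, with a methylene end at C2 and another at C8. The methyl group stays on C5 and the ortho-fluorophenyl group stays on C9, so both groups stand on the inner carbons of the diene. Sulfur dioxide is S6 with O4 and the outer oxygen.

At the saddle point the reacting atoms form a ring of six atoms, and the shape is endo.

Energies are electronic, at B3LYP-D3(BJ)/def2-SVP in the gas phase, counted from the minimum at the reactant end of the path; how far a bond has come means the share made of its change in Wiberg bond order between the path's two ends. The barrier comes to 16.6 kcal/mol, the reaction energy to +6.6 kcal/mol. The saddle point has C2-S6 at 2.22 Å (bond order 0.45) and C8-O4 at 2.01 Å (bond order 0.37). There the two breaking bonds have come 54% of their way on the mean; in its class, 276 steps computed alike, the median is 55% and eight of ten lie between 53% and 57%: this step lies at the lower edge of that span, within a point of its end. Of these steps the half with a reaction energy of +7.3 kcal/mol or under has its saddle points at a median of 54%, the other half at 56%: in this class the bonds have come less far at the saddle points of the less uphill steps; this step is of the less uphill half. The 167 classes computed alike, cut in three by their median reaction energies: in the most downhill third (-107.9 kcal/mol to -35.0 kcal/mol) the classes' saddle points lie at a median of 26%, in the middle third at 39%, in the third at the uphill end (-7.8 kcal/mol to +38.4 kcal/mol) at 51%; this step's class, at +7.3 kcal/mol, is of the last third; for related steps textbooks know this direction, the more downhill the earlier the saddle point, as the Hammond postulate. Eight of ten or more of the steps of this step's class keep within 2 points of its median; allow for as much on a next step of the class; less far the less uphill that next step is.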